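The question: for `CC[C:2]1=[CH:5][CH2:4][S:1](=O)(=O)[C@H:6]1C>>CC/[C:2]([CH:5]=[CH2:4])=[CH:6]/C.O=[S:1]=O`, which bonds change, and how high is the barrier of this step?

C4-S1 breaks and C6-S1 breaks, and no bond forms between atoms that start out unbonded. The remaining changes lie among the carbon atoms: C4-C5 rises to a double bond, C2-C6 rises to a double bond, and C5-C2 drops to a single bond.

The reactant `CC[C:2]1=[CH:5][CH2:4][S:1](=O)(=O)[C@H:6]1C` is a five-membered ring made of S1, C4, C5, C2 and C6. S1 carries two oxygen atoms and is joined to C4, a methylene carbon, and to C6, which bears a methyl group and one hydrogen and is the stereocentre as drawn. C2 bears an ethyl group and is doubly bonded to C5, which bears one hydrogen. Both bonds that break end at S1, and the carbons at their other ends, C4 and C6, are the two ends of the row C4, C5, C2, C6. Taking S1 out opens the ring and leaves those four carbons joined in a row. The row then carries alternating double and single bonds: it is the diene `[CH2:4]=[CH:5]/[C:2](=[CH:6]\C)CC`, with the ethyl group on C2 and the methyl group on C6. S1 keeps both oxygen atoms and departs as `O=S=O`. One molecule goes in and two come out. Every hydrogen stays on its carbon, and C6 is no longer a stereocentre: in the diene it is a doubly bonded carbon.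

The height of the barrier comes from the calculation. No structure was relaxed in a solvent: each number there rests on single points at the gas-phase geometries and is set against the gas phase; energies are electronic, at B3LYP-D3(BJ)/def2-SVP, the barrier counted from the minimum at the reactant end of the path; 0.5 kcal/mol or less counts as about the same. The calculation finds a barrier of 23.1 kcal/mol in the gas phase. In acetonitrile the conductor-like model raises the barrier by 1.6 kcal/mol and SMD raises it by 1.6 kcal/mol. In toluene the conductor-like model raises the barrier by 1.0 kcal/mol and SMD raises it by 0.9 kcal/mol. In the conductor-like model the barrier comes out 0.6 kcal/mol higher in acetonitrile than in toluene. By charge is meant the IAO charge. The labelled atoms are S1, C2, C4, C5 and C6 as drawn: at them C4-S1 breaks, C6-S1 breaks, C4-C5 rises to a double bond, C2-C6 rises to a double bond, and C5-C2 drops to a single bond. At the transition state the labelled atoms bear 0.67 e less charge, signs aside, than at the reactant end of the path. In every 100 steps computed alike whose labelled atoms bear over 0.10 e less charge, signs aside, at the transition state, acetonitrile in the conductor-like model lowers the barrier in 31, raises it in 34 and leaves it about the same in 35: this step belongs to the 34 with the higher barrier; in SMD acetonitrile raises this step's barrier. B3LYP-D3(BJ)/def2-SVP puts this step's gas-phase barrier too low: on the same geometries ωB97M-V/def2-TZVP gives 38.8 kcal/mol.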